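Which bonds have to be made and broken in this step: `FC(F)(F)c1cccc(/[N:5]=[CH:3]/[CH:1]=[N+:9]=[N-:8])c1>>FC(F)(F)c1cccc(-[n:5]2[n:8][n:9][cH:1][cH:3]2)c1`?

The step drawn here, read from left to right, is a ring closure of an alpha-diazoimine to a 1,2,3-triazole.

One bond has to be made, N5-N8, and as drawn no bond has to be broken. Start on the reactant side. It is an open chain with the imine nitrogen N5 at one end: N5 is double-bonded to C3, C3 is single-bonded to C1, and C1 carries the diazo group. The inner nitrogen of that group, N9, has a formal positive charge, and the outer nitrogen, N8, has a formal negative charge and is the other end of the chain. C3 and C1 each carry one hydrogen atom. N5 carries the aryl group, a phenyl ring with a trifluoromethyl group meta to the nitrogen.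

The product is a neutral molecule with a five-membered ring of three nitrogen atoms and two carbon atoms. The new bond N5-N8 joins the two ends of the chain, so the ring runs N5, N8, N9, C1, C3 and back to N5. With the ring written in localised bonds, N5-C3 and C1-N9 each drop to a single bond and C3-C1 rises to a double bond. In the product N5 has three neighbours: C3, N8 and the ring carbon of the aryl group.

A reaction energy is the difference between the reactant and the product, each at its lowest located minimum; all energies are electronic energies in the gas phase; the two levels differ in how the energy is computed, not in the structures: the geometries are those of B3LYP-D3(BJ)/def2-SVP. This step's reaction energy reads -17.1 kcal/mol at B3LYP-D3(BJ)/def2-SVP and -21.7 kcal/mol at ωB97M-V/def2-TZVP; that is a shift of -4.6 kcal/mol. In this class, with 92 steps counted, the shift has a median of -4.5 kcal/mol, eight of ten from -5.7 kcal/mol to -3.9 kcal/mol; this step is among those counted and lies inside that span. On a further step of the class, the estimate of the reaction energy at ωB97M-V/def2-TZVP is the value at B3LYP-D3(BJ)/def2-SVP less 4.5 kcal/mol, with a margin of 1.2 kcal/mol (how far that span reaches from its median); the margin tells how well the one level can stand in for the other in this class, not how accurate either is. On this step: -17.1 kcal/mol less 4.5 kcal/mol gives -21.6 kcal/mol, against -21.7 kcal/mol at ωB97M-V/def2-TZVP; the difference, 0.1 kcal/mol, is inside the margin.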